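`C[C:2](C)=[CH:10][N+](=O)[O-].Fc1ccc([C:3](=[O:5])[O:1][OH:8])cc1>>C[C:2]1(C)[C@@H:10]([N+](=O)[O-])[O:8]1.Fc1ccc([C:3]([OH:5])=[O:1])cc1`

`C[C:2](C)=[CH:10]F.Fc1ccc([C:3](=[O:5])[O:1][OH:8])cc1>>C[C:2]1(C)[C@H:10](F)[O:8]1.Fc1ccc([C:3]([OH:5])=[O:1])cc1`

Each of the two reactions drawn here, read from left to right, is an epoxidation of an alkene by a peracid (the Prilezhaev reaction).

What stays the same in both: the oxidant is the peracid `[O:5]=[C:3]([O:1][OH:8])c1ccc(F)cc1`, a benzene ring with a fluorine para to the peroxy acid group, and that ring fluorine stands apart from the bonds that change. C3 is the carbonyl carbon, O5 its carbonyl oxygen, O1 the peroxide oxygen on C3, and O8 the outer peroxide oxygen, which carries H8. Each alkene has a C2-C10 double bond, with two methyl groups on C2 and one hydrogen on C10.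

The bond changes are shared too. O8 passes to the alkene: C2-O8 and C10-O8 form, and O8-O1 breaks. H8 passes from O8 to O5: O8-H8 breaks and H8-O5 forms. C2-C10 drops to a single bond, C3-O5 drops to a single bond, and O1-C3 rises to a double bond.

The one group changed is the remaining substituent on C10: the nitro member has a nitro group there, joined through its nitrogen, and the fluoro member has a fluorine atom. Either group sits directly on C10, an atom that gains a bond to O8.

Each alkene ends up as an epoxide, a three-membered ring with one oxygen: `CC1(C)O[C@@H]1[N+](=O)[O-]` for the nitro member and `CC1(C)O[C@H]1F` for the fluoro member. The peracid ends up as the carboxylic acid `O=C(O)c1ccc(F)cc1` in both.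

At 1.0 kcal/mol or less a gap counts as too close to call; the geometries come from B3LYP-D3(BJ)/def2-SVP for both levels; electronic energy and the gas phase apply to every barrier here; a barrier means, for both members, the height above the separated molecules.

At M06-2X/def2-TZVP, the nitro member has a barrier of 30.8 kcal/mol and the fluoro member one of 24.8 kcal/mol, a gap of 6.0 kcal/mol with the fluoro member as the lower.

The nitro member comes to a barrier of 26.0 kcal/mol at ωB97M-V/def2-TZVP, the fluoro member to one of 20.8 kcal/mol: the two lie 5.2 kcal/mol apart, and the fluoro member has the lower barrier.

With the change of level the nitro member's barrier moves by -4.8 kcal/mol and the fluoro member's by -4.0 kcal/mol; the gap, the fluoro member's barrier less the nitro member's, goes from -6.0 kcal/mol to -5.2 kcal/mol: a move of 0.8 kcal/mol.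

Taking the counted pairs of the class together, 570 pairs of 412 reactions, the median size of a barrier's move is 4.1 kcal/mol, that of a gap's move 0.2 kcal/mol; 0.5 kcal/mol or less is the move of eight gaps in ten; among the 443 pairs with a called gap at M06-2X/def2-TZVP the order is the same at ωB97M-V/def2-TZVP for 422, the other way round for none and too close to call for 21; this pair is one of those counted.

Where a further pair of the class comes in, take the gap at M06-2X/def2-TZVP as the estimate of the gap at ωB97M-V/def2-TZVP, usually to within 0.5 kcal/mol; a barrier by itself moves by 4.1 kcal/mol in the median, at least twice as far as a gap (0.2 kcal/mol); these numbers leave aside how near either level comes to the truth.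

This pair's gap moves by 0.8 kcal/mol, beyond the allowance of 0.5 kcal/mol; the fluoro member has the lower barrier at M06-2X/def2-TZVP and at ωB97M-V/def2-TZVP alike: the order holds.

How often such an estimate holds was counted on some computed cases of the class; for further cases it may hold less often.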